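`O=[C:1]=[CH:5]Br.FC(F)C[CH:3]=[O:9]>>O=[C:1]1[C@@H:5](Br)[C@H:3](CC(F)F)[O:9]1`

`O=[C:1]=[CH:5]Cl.FC(F)C[CH:3]=[O:9]>>O=[C:1]1[C@@H:5](Cl)[C@H:3](CC(F)F)[O:9]1`

The pair shown is made of two reactions of a single class: from left to right as drawn, a [2+2] cycloaddition of a ketene with a carbonyl compound to a beta-lactone each time.

The bromo member and the chloro member share the aldehyde on the left-hand side: its carbonyl carbon C3, double-bonded to O9, carries a methylene group, and that methylene group carries a difluoromethyl group. Beside the aldehyde stands, in each member, a ketene with a halogen on its terminal carbon: C1 bears the ketene oxygen and is double-bonded to C5, and C5 bears one hydrogen and the halogen. The right-hand side of each member is one molecule, a beta-lactone with a four-membered ring. The ring atoms are C1, C5, C3 and O9, in that sequence. The right-hand side has two bonds that the left-hand side lacks: C5-C3 and C1-O9. C5-C1 drops to a single bond, and C3-O9 drops to a single bond. The one group changed from member to member is the halogen: bromine in the bromo member, chlorine in the chloro member. On both sides it sits on C5, an atom whose bonds change. On the left-hand side C5 is bonded to C1; on the right-hand side C5 is a ring carbon bonded to C1 and C3.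

Structures are not part of the comparison: reactants and products are the gas-phase ones in both media; a difference of 1.0 kcal/mol or less is too close to call; above that, the lower reaction energy is the more negative or less positive one; both reaction energies are defined alike: the difference between the separate, relaxed molecules of the two sides, with the left-hand side subtracted; the four reaction energies are electronic energies, computed at B3LYP-D3(BJ)/def2-SVP. In the gas phase, -37.0 kcal/mol is computed as the reaction energy of the bromo member, -38.8 kcal/mol as that of the chloro member; the chloro member's reaction energy is the lower of the two, by 1.8 kcal/mol. For the reaction energy in a conductor-like polarizable continuum model of acetonitrile the calculation returns -37.4 kcal/mol for the bromo member and -38.3 kcal/mol for the chloro member; with a difference of 0.9 kcal/mol no lower member is named. Subtracting the bromo member's reaction energy from the chloro member's gives the energy of a formal exchange: the chloro member's reaction forwards, the bromo member's backwards. As the medium changes, the bromo member's reaction energy shifts by -0.4 kcal/mol, the chloro member's by +0.5 kcal/mol; with its sign, the difference is -1.8 kcal/mol before and -0.9 kcal/mol after the change, 0.9 kcal/mol apart. For this class the count runs over 461 pairs, which draw on 357 reactions: the median sizes are 0.5 kcal/mol for the shift of a reaction energy and 0.3 kcal/mol for the change of a difference; in eight pairs out of ten the change stays at 0.8 kcal/mol or less; a lower member is named in the gas phase in 393 pairs; in the conductor-like model of acetonitrile that member stays lower in 383, gives way in none, and the call is too close in 10; that count includes this pair. For one more pair from the class, carry the difference in the gas phase over unchanged; eight times out of ten the difference in the conductor-like model of acetonitrile lies within 0.8 kcal/mol of that; of the 393 ranked pairs the ranking survives in 383; single reaction energies are shifted more, but less than twice as much: 0.5 kcal/mol against 0.3 kcal/mol in the median; what is measured is the change of medium, not the error of the continuum model. This pair's own difference changes by 0.9 kcal/mol between the two settings, outside the rule's 0.8 kcal/mol; in the gas phase the lower reaction energy belongs to the chloro member; in the conductor-like model of acetonitrile the call is too close.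

How often such an estimate holds was counted on some computed cases of the class; for further cases it may hold less often.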